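Each reacting atom of `C1CC[CH:9]=[N+:8]([O-:3])C1.C/[CH:4]=[CH:7]\[N+](=O)[O-]>>C[C@H:4]1[C@H:9]2CCCC[N:8]2[O:3][C@H:7]1[N+](=O)[O-]` can be placed by its neighbours. C9 carries one hydrogen and a ring methylene group and is double-bonded to the formally positive N8. N8 and C9 both belong to a six-membered ring, and N8 also holds the formally negative O3. C4 carries a methyl group, C7 carries a nitro group, and a double bond joins these two carbons, with methyl and nitro drawn on the same side of it. Partner A is `[O-:3][N+:8]1=[CH:9]CCCC1`, which bears O3, N8 and C9, and partner B is `C/[CH:4]=[CH:7]\[N+](=O)[O-]`, which bears C4 and C7. As drawn, from left to right, this step is a 1,3-dipolar cycloaddition of a nitrone to an alkene. Two bonds form, C9-C4 and O3-C7, and they close a new five-membered ring of C4, C9, N8, O3 and C7. C9-N8 drops to a single bond, and C4-C7 drops to a single bond. In the product, N8 and O3 carry no formal charge, the nitro group stays on C7, and C4, C7 and C9 are drawn as stereocentres.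

The path runs through an endo transition state. How long are the forming bonds there? The optimised structure has C9-C4 at 2.07 Å and O3-C7 at 2.07 Å at the transition state. This saddle point has a single imaginary frequency of 383i cm-1. Of the stretching of the two forming bonds in the imaginary mode, C9-C4 makes up 64%. The path ends with a C9-C4 distance of 1.57 Å at the product end of the path and an O3-C7 distance of 1.38 Å.

Charges are IAO charges and bond orders are Wiberg bond orders in the IAO basis, at B3LYP-D3(BJ)/def2-SVP. Which of the two new bonds has come further? C9-C4 stands at 50% of its change in bond order at the transition state, and O3-C7 stands at 33% of its change in bond order. In the same terms, the bond order of C9-C4 at the transition state, 0.48, is larger than that of O3-C7, 0.35, and C9-C4 is further along than O3-C7 at the transition state. The bonds already present in the reactants show a bond order of 1.27 for C9-N8 at the transition state, a bond order of 1.38 for C4-C7 and a bond order of 1.26 for O3-N8. On average the two forming bonds stand at 42% of their change in bond order, and this is a central transition state. The path has a single stage.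

Which partner gives electrons to the other? Among the frontier orbitals, the gap from the HOMO of partner A to the LUMO of partner B at B3LYP-D3(BJ)/def2-SVP, 3.2 eV, is smaller than the gap from the HOMO of partner B to the LUMO of partner A at B3LYP-D3(BJ)/def2-SVP, 7.5 eV. In partner A, the charge runs from -0.55 e on O3 at the reactant end of the path to -0.38 e on O3 at the transition state. In partner B, it runs from -0.08 e on C4 at the reactant end of the path to -0.15 e on C4 at the transition state.

How high is the barrier? Unless something else is named, barriers are counted from the separated molecules and given in electronic energy, in the gas phase, at PBE0-D3(BJ)/def2-SVP//B3LYP-D3(BJ)/def2-SVP. The calculation gives a 4.4 kcal/mol barrier above the separated molecules, in electronic energy at PBE0-D3(BJ)/def2-SVP//B3LYP-D3(BJ)/def2-SVP in the gas phase. What does it cost to bend each partner into shape, and what does their interaction return? The 19.3 kcal/mol of electronic energy to distort partner A, the 14.4 kcal/mol of electronic energy to distort partner B and the electronic interaction energy of -27.6 kcal/mol between them add up to the barrier of 6.1 kcal/mol in electronic energy above the separated molecules at B3LYP-D3(BJ)/def2-SVP in the gas phase. Where does the step end? It ends at a -41.1 kcal/mol reaction energy between the separate, relaxed molecules of the two sides, in electronic energy at PBE0-D3(BJ)/def2-SVP//B3LYP-D3(BJ)/def2-SVP in the gas phase.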